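For the reaction `CC(C)/[CH:3]=[S+:4]/[O-:6].O=[N+]([O-])c1ccc([C:1]#[CH:8])cc1>>CC(C)[C@H:3]1[S:4][O:6][CH:8]=[C:1]1c1ccc([N+](=O)[O-])cc1`, which bonds change between the labelled atoms, what stands on each reacting atom, and how high is the barrier of the step?

C3 of `CC(C)/[CH:3]=[S+:4]/[O-:6]` carries an isopropyl group and one hydrogen, and a double bond joins it to S4. S4 bears a formal positive charge and is joined to O6, which bears a formal negative charge. In `[CH:8]#[C:1]c1ccc([N+](=O)[O-])cc1`, C1 and C8 are the two ends of a carbon-carbon triple bond. C1 carries a benzene ring with a nitro group in the para position, and C8 is the terminal carbon, with one hydrogen. The step drawn here, read from left to right, is a 1,3-dipolar cycloaddition of a sulfine (a thiocarbonyl oxide) to an alkyne.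

The sulfine offers C3 and O6 as its two ends, with S4 between them, and the alkyne offers C1 and C8. C3 meets C1, and the new bond C3-C1 forms. O6 meets C8, and the new bond O6-C8 forms. Two bonds form in this way, one at each end of the sulfine. C3-S4 drops to a single bond, and C1-C8 drops from a triple to a double bond.

The product `CC(C)[C@H:3]1[S:4][O:6][CH:8]=[C:1]1c1ccc([N+](=O)[O-])cc1` holds a ring of five atoms, running C3, S4, O6, C8, C1 and closed by the two new bonds. C1 now bears C3 and the nitrophenyl ring on its double bond to C8, and C8 bears O6 and its hydrogen. C3 is a stereocentre with the isopropyl group, a hydrogen, S4 and C1 around it. S4 and O6 are formally neutral.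

Gas phase, electronic energies, barriers from the separated molecules; the geometries come from B3LYP-D3(BJ)/def2-SVP. 20.2 kcal/mol at M06-2X/def2-TZVP, 20.2 kcal/mol at ωB97M-V/def2-TZVP: this step's barrier moves by 0.0 kcal/mol between the two. That move has a median of -0.5 kcal/mol in its class (511 steps computed alike) and runs from -1.1 kcal/mol to +0.2 kcal/mol in eight of ten: this step lies inside that span. A small median move, -0.5 kcal/mol: on a next step of this class computed alike allow for 0.7 kcal/mol around the barrier at M06-2X/def2-TZVP with the median added: so near the sum came to the barrier at ωB97M-V/def2-TZVP in eight of ten or more of these steps. For this step the sum is 19.7 kcal/mol and the barrier at ωB97M-V/def2-TZVP 20.2 kcal/mol: 0.5 kcal/mol apart, within the allowance.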